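What the forecaster could see: the two structures, the bonds that change, the level and the medium. What it could not see: any number from the calculation, so no energy, no distance and no bond order. I start where it started, with the drawing: `CCC[C:5]#[C:8][CH2:9][O:3][S:7]c1ccccc1>>CCC[C:5](=[C:8]=[CH2:9])[S@@:7](c1ccccc1)=[O:3]`. As drawn, from left to right, this step is a [2,3]-sigmatropic rearrangement of a propargylic sulfenate to an allenyl sulfoxide.

Walk along the left side of the drawing. The propyl chain ends at C5, C5 is triple-bonded to C8, and C8 carries the methylene carbon C9. C9 is bonded to O3, O3 to S7, and S7 to the phenyl ring. On the right side S7 sits on C5 and keeps O3 and the phenyl ring, while C5, C8 and C9 make up the allene with a methylene end at C9. Two drawn changes carry the step: C5-S7 forms and C9-O3 breaks. The rest is a change of drawn order along the chain. C5-C8 goes from triple to double, C8-C9 rises to a double bond, and O3-S7 rises to a double bond. The reacting atoms form a ring of five atoms: S7, O3, C9, C8 and C5.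

From these structures alone one would expect a closed loop with sulfur reaching across to C5. The forecaster reasoned that the soft polarizable sulfur should be an excellent nucleophilic end for the new bond. The forecaster thought the alkyne compact enough to reach sulfur inside a five-membered loop. The forecaster judged the propyl group on C5 too remote to block that approach, but was mistaken to call it remote, as it sits on the very carbon that sulfur attacks. The phenyl on sulfur was thought to be a spectator. The forecaster expected a barrier suited to a rearrangement that goes readily. The forecaster pictured bond breaking and bond making in balance. That balance should make the transition state central. The forecaster expected the carbon-oxygen bond to be clearly stretched at that point. The forecaster also expected the carbon-sulfur bond to stand beyond a normal single bond there.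

Now the calculation, in this order: how high, how long, how far along. Convention for these notes: what follows is electronic energy at B3LYP-D3(BJ)/def2-TZVP on geometries from B3LYP-D3(BJ)/def2-SVP in the gas phase, with each barrier counted from the reactant at its lowest located minimum, wherever nothing else is named. The climb comes out as a 17.3 kcal/mol barrier at B3LYP-D3(BJ)/def2-TZVP//B3LYP-D3(BJ)/def2-SVP in the gas phase, in electronic energy, above the reactant at its lowest located minimum. The blind forecast of 18.0 kcal/mol for the barrier in electronic energy above the reactant at its lowest located minimum at B3LYP-D3(BJ)/def2-TZVP//B3LYP-D3(BJ)/def2-SVP in the gas phase proved 0.7 kcal/mol too high, which counts as a hit. Across the whole step the calculation has a reaction energy of -3.0 kcal/mol at B3LYP-D3(BJ)/def2-TZVP//B3LYP-D3(BJ)/def2-SVP in the gas phase, in electronic energy, between the reactant and the product, each at its lowest located minimum.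

Now to the new bond. The product carries a C5-S7 distance of 1.87 Å at the product end of the path. The optimised saddle point has a C5-S7 distance of 2.38 Å at the transition state. The forecast of 2.40 Å for C5-S7 proved 0.02 Å too long, which counts as a hit.

The breaking bond is next. Its starting point is a C9-O3 distance of 1.44 Å at the reactant end of the path. The saddle point shows a C9-O3 distance of 2.07 Å at the transition state. The forecast of 2.00 Å for C9-O3 proved 0.07 Å too short, which counts as a hit.

What remains is the electronic side of the saddle point. For the bond orders and charges, one note on their meaning: the charges are IAO charges and the bond orders are of Wiberg's kind, in the IAO basis, at B3LYP-D3(BJ)/def2-SVP. The two bonds drawn as forming and breaking stand with C5-S7 with a bond order of 0.34 at the transition state and C9-O3 with a bond order of 0.35. The rest of the ring has C8-C9 with a bond order of 1.50, O3-S7 with a bond order of 1.17 and C5-C8 with a bond order of 2.30.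

Charges go in pairs in these notes, each atom beside its own start. The sulfur atom has a charge of 0.39 e on S7 at the reactant end of the path, then a charge of 0.72 e on S7 at the transition state. Its oxygen has a charge of -0.50 e on O3 at the reactant end of the path, then a charge of -0.69 e on O3 at the transition state. The methylene carbon has a charge of -0.05 e on C9 at the reactant end of the path, then a charge of -0.18 e on C9 at the transition state.

Last question: how far along is the saddle point? C5-S7 has covered 43% of the way to its product bond order. C9-O3 has covered 63% of the way to its product bond order. On average the two forming and breaking bonds stand at 53% of their change in bond order. Along the path the bonds change in one stage. The blind forecast that the transition state would be central holds: this is a central transition state. This step's barrier is better taken from ωB97M-V/def2-TZVP, which on the same geometries gives 25.4 kcal/mol.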